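`C=[C:4]=[CH2:3].N=[C:7]=[O:9]`

Four atoms, C3, C4, O9 and C7, make up the ring in which the bonds change at the saddle point of this reaction: `C=[C:4]=[CH2:3].N=[C:7]=[O:9]>>[H]/N=[C:7]1/[O:9][C:4](=C)[CH2:3]1`. The bonds that change in this step: a carbon-carbon bond forms, a carbon-oxygen bond forms, a carbon-carbon double bond becomes a single bond and a carbon-oxygen double bond becomes a single bond; the members of its class, steps that start from two molecules, drawn from a public data set and recomputed here, share this pattern. The class takes in which changing bonds share an atom and leaves out all else in a structure; in size the members go up to 10 non-hydrogen atoms. One molecule, `C=[C:4]=[CH2:3]`, is allene, a chain of three carbons joined by two double bonds. Its central carbon, C4, carries no hydrogen and has a double bond to each neighbour: C3, a methylene end, and a second methylene carbon that bears no label. The partner, `N=[C:7]=[O:9]`, is isocyanic acid, again with a central carbon between two double bonds. That carbon, C7, is bonded to the terminal oxygen O9 and to a nitrogen that bears one hydrogen. C3-C7 forms between an end carbon of allene and the central carbon of the partner, and C4-O9 forms between the central carbon of allene and the oxygen. C3-C4 drops to a single bond, and C7-O9 drops to a single bond. The product carries a new four-membered ring with O9 as its oxygen; in it C3 is a methylene between C4 and C7, C4 bears an exocyclic methylene, and C7 bears an exocyclic imine nitrogen with its hydrogen. In this class two molecules meet at the saddle point; its barriers here are measured from the separated molecules, at B3LYP-D3(BJ)/def2-SVP, gas phase, on that level's own geometries and harmonic frequencies. A barrier with zero-point energy is the electronic barrier plus the change in the energy that vibrations retain at absolute zero. With zero-point energy the barrier of this step reads 51.6 kcal/mol, in electronic energy 50.4 kcal/mol: they differ by the correction, +1.2 kcal/mol. Among 181 steps of this class the correction runs from +0.1 kcal/mol to +2.0 kcal/mol in four cases of five, with +1.0 kcal/mol as its median; the step told here lies inside that range. A margin of 1.0 kcal/mol around the electronic barrier plus 1.0 kcal/mol took in at least four in five of these steps: keep it for a further step. Here: 50.4 kcal/mol plus 1.0 kcal/mol makes 51.4 kcal/mol, against 51.6 kcal/mol computed: 0.2 kcal/mol apart, inside the margin.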